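Start with what sits where. In the nitrone `CC(=O)/[CH:2]=[N+:3](/C)[O-:7]`, C2 carries one hydrogen and a ketone carbonyl group, and the carbonyl carbon in turn bears a methyl group. C2 is double-bonded to N3. N3 bears a methyl group and a formal positive charge, and O7 sits on N3 with a formal negative charge. So C2, N3 and O7 are the reacting end of this molecule, and the ketone stays out of the drawn changes.

The partner `CCN(C)[C:4]#[N:5]` has its reacting atoms in the cyano group. C4 is triple-bonded to N5, and on its other side C4 carries a nitrogen that holds one methyl and one ethyl group.

Put side by side, the step reads `CC(=O)/[CH:2]=[N+:3](/C)[O-:7].CCN(C)[C:4]#[N:5]>>CCN(C)[C:4]1=[N:5][C@@H:2](C(C)=O)[N:3](C)[O:7]1`.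

The step drawn here, read from left to right, is a 1,3-dipolar cycloaddition of a nitrone to a cyano group.

Two new bonds are drawn: C2-N5 forms, and O7-C4 forms. C2-N3 drops to a single bond, and the triple bond C4-N5 is drawn as a double bond in the product. The product holds a ring of five atoms, and the ketone group stays on it as a side chain at C2. The ring runs C2, N3, O7, C4, N5 and back to C2. At the transition state the reacting atoms form a ring of five atoms, and the carbonyl group on C2 is s-trans.

That much comes from the drawing; the rest takes numbers. Throughout, energies are given in electronic energy at B3LYP-D3(BJ)/def2-SVP in the gas phase and a barrier is counted from the complex of the two partners, unless something else is named. Likewise, by bond order is meant the Wiberg bond order in the IAO basis.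

For C2-N5 and O7-C4, the point at 2% of the stretch of the path in which the bonds change has an electronic energy at B3LYP-D3(BJ)/def2-SVP in the gas phase of 10.1 kcal/mol above the complex of the two partners, with 2.56 Å for C2-N5 (bond order 0.05), 2.48 Å for O7-C4 (0.06).

Where does the transition state lie? The transition state lies at 50% of the stretch of the path in which the bonds change.

How high does it stand? The climb comes out as a 20.7 kcal/mol barrier above the complex of the two partners, in electronic energy at B3LYP-D3(BJ)/def2-SVP in the gas phase, next to a 20.8 kcal/mol barrier above the complex of the two partners, in electronic energy at ωB97M-V/def2-TZVP//B3LYP-D3(BJ)/def2-SVP in the gas phase.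

How far have the two new bonds got at that point? The two forming bonds have made 36% of their change in bond order at the transition state, on average: by that measure (under 40% early, over 60% late) it is early; where it lies on the way, in per cent of the stretch, is another measure.

Do C2-N5 and O7-C4 change together, or one after the other? Along the path C2-N5 and O7-C4 change together. Taking each bond on its own, C2-N5 reaches half of its change at 59% of the stretch of the path in which the bonds change, and O7-C4 reaches half of its change at 61% of that stretch. The path runs in one stage.

Now C2 and N5, O7 and C4 once more: the point at 98% of the stretch of the path in which the bonds change has an electronic energy at B3LYP-D3(BJ)/def2-SVP in the gas phase of 12.8 kcal/mol below the complex of the two partners, with 1.49 Å for C2-N5 (bond order 0.97), 1.43 Å for O7-C4 (0.95). The path goes on beyond the point at 98% of that stretch: the energy there is still 7.2 kcal/mol above the minimum at the product end of the path. The calculation gives a reaction energy of -20.0 kcal/mol between the minima at the two ends of the path, in electronic energy at B3LYP-D3(BJ)/def2-SVP in the gas phase.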